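Two bonds have to break in `CO[C@@H]1[C@@H](C)[C@H:5]2[C:4](=O)[O:2][C@@H:1]1[CH:9]=[CH:8]2>>O=[C:4]=[O:2].CO[C@@H]1[C@@H](C)[CH:5]=[CH:8][CH:9]=[CH:1]1`: C5-C4 and C1-O2. None forms between atoms that were apart; the rest is a reshuffling among atoms already joined. C5-C8 rises to a double bond, C9-C1 rises to a double bond, C8-C9 drops to a single bond, and O2-C4 rises to a double bond. As drawn, from left to right, this step is a retro-Diels-Alder loss of carbon dioxide from the bicyclic adduct of a 2-pyrone and an alkene.

Reading the reactant: a six-membered carbon ring runs through C1, the methoxy-bearing carbon, the methyl-bearing carbon, C5, C8 and C9. C4 and O2 span it as a two-atom bridge from C5 to C1. When the bridge leaves as carbon dioxide, the six-membered ring stays, with its methoxy and methyl groups on the same carbons.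

The saddle point and the minima on both sides were optimised at B3LYP-D3(BJ)/def2-SVP in the gas phase; every other level here is a single point on those geometries. Open questions for later me: how high is the barrier at the geometry's own level, what do the other two levels give for this same saddle point, and what happens to the reaction energy?

Energies are given in electronic energy at B3LYP-D3(BJ)/def2-SVP in the gas phase, unless something else is named, and a barrier is counted from the reactant at its lowest located minimum. The geometry's own level gives this step a barrier of 31.9 kcal/mol at B3LYP-D3(BJ)/def2-SVP in the gas phase, in electronic energy, above the reactant at its lowest located minimum. Swapping in another functional on the same basis set, a single point on those geometries gives a barrier of 37.5 kcal/mol at PBE0-D3(BJ)/def2-SVP//B3LYP-D3(BJ)/def2-SVP in the gas phase, in electronic energy, above the reactant at its lowest located minimum. Keeping that functional and changing the basis set, the step has a barrier of 35.5 kcal/mol at PBE0-D3(BJ)/def2-TZVP//B3LYP-D3(BJ)/def2-SVP in the gas phase, in electronic energy, above the reactant at its lowest located minimum.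

Now the two sides as separate molecules, `CO[C@@H]1[C@@H](C)[C@@H]2C=C[C@H]1OC2=O` on one side and `O=C=O` plus `CO[C@H]1C=CC=C[C@@H]1C` on the other. The geometry's own level gives a -2.0 kcal/mol reaction energy at B3LYP-D3(BJ)/def2-SVP in the gas phase, in electronic energy, between the separate, relaxed molecules of the two sides. On those same geometries, the other functional gives a 5.3 kcal/mol reaction energy at PBE0-D3(BJ)/def2-SVP//B3LYP-D3(BJ)/def2-SVP in the gas phase, in electronic energy, between the separate, relaxed molecules of the two sides. With the other basis set as well, the same geometries give a 0.7 kcal/mol reaction energy at PBE0-D3(BJ)/def2-TZVP//B3LYP-D3(BJ)/def2-SVP in the gas phase, in electronic energy, between the separate, relaxed molecules of the two sides.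

Last, the barrier shifts against the geometry's own level, in the same order. Taking the functional alone, going from B3LYP-D3(BJ)/def2-SVP to PBE0-D3(BJ)/def2-SVP//B3LYP-D3(BJ)/def2-SVP, in electronic energy in the gas phase, raises the barrier, counted from the reactant at its lowest located minimum, by 5.6 kcal/mol. With the basis set changed as well, going from B3LYP-D3(BJ)/def2-SVP to PBE0-D3(BJ)/def2-TZVP//B3LYP-D3(BJ)/def2-SVP, in electronic energy in the gas phase, raises the barrier, counted from the reactant at its lowest located minimum, by 3.6 kcal/mol.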